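I begin with what is drawn: `O=[N+]([O-])c1ccc([C:2]2=[CH:6][C@H:1]3[C:11](=O)[O:9][C@@H:8]2[C:10](C(F)(F)F)=[CH:7]3)cc1>>O=[C:11]=[O:9].O=[N+]([O-])c1ccc(-[c:2]2[cH:8][c:10](C(F)(F)F)[cH:7][cH:1][cH:6]2)cc1`. C1 carries the carbonyl carbon C11 and lies next to C6 and C7. C8 carries the ring oxygen O9 and lies next to C2 and C10. C2 bears the nitrophenyl group. C10 bears the trifluoromethyl group. C11 and O9 are joined, so one bridge spans C1 and C8. Two bonds break: C1-C11 and C8-O9. The bridge leaves as `O=C=O`, and the six ring carbons stay behind in `O=[N+]([O-])c1ccc(-c2cccc(C(F)(F)F)c2)cc1`.

The step drawn here, read from left to right, is a retro-Diels-Alder loss of carbon dioxide from the bicyclic adduct of a 2-pyrone and an alkyne.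

From these structures one would expect a strong driving force. The forecaster reasoned that the bicycle would trade its two bridging single bonds for a new benzene ring and a small stable molecule. It reasoned that these two gains would release far more than the broken bonds cost. The forecaster expected the nitrophenyl and trifluoromethyl groups to lower the barrier slightly against an unsubstituted parent. It guessed one value for the barrier and one for the reaction energy.

Now I need an energy, and a convention for it. Unless something else is named, an energy here is an electronic energy at ωB97M-V/def2-TZVP on geometries from B3LYP-D3(BJ)/def2-SVP in the gas phase, and a barrier is counted from the reactant at its lowest located minimum. I go to the saddle point. The calculation gives a barrier of 20.8 kcal/mol in electronic energy above the reactant at its lowest located minimum at ωB97M-V/def2-TZVP//B3LYP-D3(BJ)/def2-SVP in the gas phase. The blind forecast of 25.0 kcal/mol for the barrier in electronic energy above the reactant at its lowest located minimum at ωB97M-V/def2-TZVP//B3LYP-D3(BJ)/def2-SVP in the gas phase came out 4.2 kcal/mol too high.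

That is the bare electronic figure. I add the zero-point energy and commit to the next number: a barrier of 18.8 kcal/mol in electronic energy with zero-point energy above the reactant at its lowest located minimum at ωB97M-V/def2-TZVP//B3LYP-D3(BJ)/def2-SVP in the gas phase. The enthalpy of activation is the heat content of the saddle point minus that of the reactant, taken at constant pressure. Here I find a barrier of 19.1 kcal/mol in enthalpy above the reactant at its lowest located minimum at ωB97M-V/def2-TZVP//B3LYP-D3(BJ)/def2-SVP in the gas phase.

On to free energy. With harmonic modes I have a barrier of 18.4 kcal/mol in free energy (harmonic, 1 atm) above the reactant at its lowest located minimum at ωB97M-V/def2-TZVP//B3LYP-D3(BJ)/def2-SVP in the gas phase. Switching the standard state gives a barrier of 18.4 kcal/mol in free energy (harmonic, 1 M) above the reactant at its lowest located minimum at ωB97M-V/def2-TZVP//B3LYP-D3(BJ)/def2-SVP in the gas phase. I return to the first standard state and treat the low modes differently, which gives a barrier of 18.6 kcal/mol in free energy (low modes after Grimme, 1 atm) above the reactant at its lowest located minimum at ωB97M-V/def2-TZVP//B3LYP-D3(BJ)/def2-SVP in the gas phase. Making both switches, I arrive at a barrier of 18.6 kcal/mol in free energy (low modes after Grimme, 1 M) above the reactant at its lowest located minimum at ωB97M-V/def2-TZVP//B3LYP-D3(BJ)/def2-SVP in the gas phase.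

Where does the count start? One molecule reacts here. The minimum at the reactant end of the path is a starting point of its own. Counting from it, I read a barrier of 20.8 kcal/mol in electronic energy above the minimum at the reactant end of the path at ωB97M-V/def2-TZVP//B3LYP-D3(BJ)/def2-SVP in the gas phase.

Now I follow the step to its end. The path ends at a reaction energy of -47.5 kcal/mol in electronic energy between the minima at the two ends of the path at ωB97M-V/def2-TZVP//B3LYP-D3(BJ)/def2-SVP in the gas phase. The geometry level gives a reaction energy of -51.8 kcal/mol in electronic energy between the minima at the two ends of the path at B3LYP-D3(BJ)/def2-SVP in the gas phase. The separated products stand at a reaction energy of -44.1 kcal/mol in electronic energy between the separate, relaxed molecules of the two sides at ωB97M-V/def2-TZVP//B3LYP-D3(BJ)/def2-SVP in the gas phase. The blind forecast of -45.0 kcal/mol for the reaction energy in electronic energy between the separate, relaxed molecules of the two sides at ωB97M-V/def2-TZVP//B3LYP-D3(BJ)/def2-SVP in the gas phase came out 0.9 kcal/mol too low, which counts as a hit.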